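Which bonds have to be made and broken, atom by atom, in `C/[N+:2]([CH2-:4])=[CH:8]\C#N.C/[CH:6]=[CH:3]/[N+](=O)[O-]>>C[N:2]1[CH2:4][C@@H:6](C)[C@H:3]([N+](=O)[O-])[C@H:8]1C#N`?

The step drawn here, read from left to right, is a 1,3-dipolar cycloaddition of an azomethine ylide to an alkene. Two bonds have to be made, C8-C3 and C4-C6, each between two carbon atoms. None has to be broken: every pair of atoms bonded on the left stays bonded on the right. C3-C6 and N2-C8 each drop to a single bond.

Let us take the molecules in turn and see where those bonds land. The ylide `C/[N+:2]([CH2-:4])=[CH:8]\C#N` is built around N2. That nitrogen bears a formal positive charge and a methyl group, and it has a single bond to C4 and a double bond to C8. C4 is a methylene end with the formal negative charge. C8 carries one hydrogen and the cyano group. The two formal charges cancel, so the molecule as a whole is neutral.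

In the alkene `C/[CH:6]=[CH:3]/[N+](=O)[O-]`, C3 and C6 are the two carbons of the double bond. C3 bears one hydrogen and the nitro group, and C6 bears one hydrogen and a methyl group.

The pairing as drawn is this: C8, the carbon with the cyano group, joins C3, the carbon with the nitro group, and the methylene end C4 joins C6, the carbon with the methyl group. The transition state of this step has the exo shape.

The product `C[N:2]1[CH2:4][C@@H:6](C)[C@H:3]([N+](=O)[O-])[C@H:8]1C#N` holds one new five-membered ring, running through N2, C4, C6, C3 and C8 in that sequence. N2 is now a neutral ring nitrogen with its methyl group. The cyano group on C8 and the nitro group on C3 stand on neighbouring ring carbons, and C6, C3 and C8 are now stereocentres, each with one hydrogen.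

Counted from the complex of the two partners: electronic energies, gas phase, geometries from B3LYP-D3(BJ)/def2-SVP throughout. Counted from the separated molecules this step's barrier at B3LYP/def2-SVP is 2.4 kcal/mol: the two first bind to a complex 1.0 kcal/mol below them, and it is from that complex that the climb to the saddle point starts; so the barriers here count from it. Keep basis-set superposition in mind: with a double-zeta basis, partners that sit close use each other's basis functions, so the complex and the saddle point both come out a few kcal/mol too low relative to the separated molecules. This step's barrier is 3.4 kcal/mol at B3LYP/def2-SVP and 1.8 kcal/mol at B3LYP-D3(BJ)/def2-SVP: it moves by -1.6 kcal/mol. Over 308 steps of the class, computed alike, that change has a median of -2.1 kcal/mol; its middle eight tenths run from -3.2 kcal/mol to -1.3 kcal/mol: this step lies inside that span. What to allow for on a next step of this class computed alike: 1.1 kcal/mol around the barrier at B3LYP/def2-SVP with the class's median added, as in eight of ten or more of these steps. For this step too the sum came within the allowance: 1.3 kcal/mol, 0.5 kcal/mol from its barrier at B3LYP-D3(BJ)/def2-SVP; without the median added the miss is 1.6 kcal/mol; this step is itself among the 308 steps counted.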